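`C[C:6]#[N+:8][CH-:9][C:1]1=[C:3]([CH3:2])CCCC1`

A: One bond has to be made, H2-C6, and one has to be broken, H2-C2, in the step `C[C:6]#[N+:8][CH-:9][C:1]1=[C:3]([CH3:2])CCCC1>>C/[CH:6]=[N:8]/[CH:9]=[C:1]1/CCCC[C:3]1=[CH2:2]`.

B: Read the reactant end for me, atom by atom.

A: The ring has six members and holds one double bond. C1 and C3 are the two ring carbons of that double bond. C3 carries the methyl carbon C2, and H2 is one of its three hydrogens. C1 carries C9, a carbon with one hydrogen and the formal negative charge. C9 is joined to N8, which bears the formal positive charge, and N8 is triple-bonded to C6, which carries a methyl group of its own.

B: Now the product end.

A: There C6 carries the former H2 and stands double-bonded to N8, and neither N8 nor C9 has a formal charge. C2-C3 rises to a double bond, C1-C9 rises to a double bond, and C3-C1 drops to a single bond. The ring keeps its six members and holds no double bond of its own.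

B: Then H2 travels from C2 to C6, and the atoms between those two are C3, C1, C9 and N8.

A: The step drawn here, read from left to right, is a [1,6] shift of hydrogen from a methyl group, cis to the dipole on the far carbon of the vinyl group, to the nitrile carbon of a C-vinyl nitrile ylide, giving a 2-azatriene.

B: State your terms for the path.

A: Unless something else is named, an energy here is an electronic energy at B3LYP-D3(BJ)/def2-SVP in the gas phase and a barrier is counted from the minimum at the reactant end of the path. By bond order is meant the Wiberg bond order in the IAO basis, by charge the IAO charge.

B: Take H2-C6 and H2-C2 on the way up: what lengths and bond orders do they have at a point there?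

A: The point at 23% of the stretch of the path in which the bonds change has an electronic energy at B3LYP-D3(BJ)/def2-SVP in the gas phase of 6.7 kcal/mol above the minimum at the reactant end of the path, with 1.87 Å for H2-C6 (bond order 0.10), 1.12 Å for H2-C2 (0.85).

B: How high does the path go?

A: The calculation gives an 11.9 kcal/mol barrier in electronic energy above the minimum at the reactant end of the path at B3LYP-D3(BJ)/def2-SVP in the gas phase. Beside it stands a 15.4 kcal/mol barrier in electronic energy above the minimum at the reactant end of the path at ωB97M-V/def2-TZVP//B3LYP-D3(BJ)/def2-SVP in the gas phase.

B: Where does the transition state lie on the way?

A: The transition state is reached at 56% of the stretch of the path in which the bonds change.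

B: And how far have H2-C6 and H2-C2 changed in bond order at that place?

A: At the transition state the two forming and breaking bonds stand, on average, at 45% of their change in bond order; under 40% counts as early and over 60% as late, so it is central; the per cent of the stretch measures something else, the place on the way. The path runs in one stage.

B: What do H2-C6 and H2-C2 show beyond the transition state, with C6 holding H2?

A: The point at 95% of the stretch of the path in which the bonds change has an electronic energy at B3LYP-D3(BJ)/def2-SVP in the gas phase of 1.2 kcal/mol below the minimum at the reactant end of the path, with 1.10 Å for H2-C6 (bond order 0.86), 2.00 Å for H2-C2 (0.05). The path goes on beyond the point at 95% of that stretch: the energy there is still 12.4 kcal/mol above the minimum at the product end of the path. The step has a -13.6 kcal/mol reaction energy in electronic energy between the minima at the two ends of the path at B3LYP-D3(BJ)/def2-SVP in the gas phase.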